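How far along its path does the saddle point of this step lie, and where does that stand among steps of its kind?

Let us begin at the reactant end of the path, before any bond has started to change, with the step as drawn: `C[C:7]1=[C:1](c2ccncc2)[CH2:5][C:3](=[O:4])[CH2:9]1>>C[C:7]([C:1](c1ccncc1)=[CH2:5])=[CH2:9].[C-:3]#[O+:4]`. The step drawn here, read from left to right, is a cheletropic loss of carbon monoxide from a cyclic ketone to a diene.

Take the reactant atom by atom. It is a ring of five carbon atoms that holds one ketone group and one carbon-carbon double bond. C3 is the ketone carbon, and O4 is its oxygen. On either side of C3 stands a methylene group: C5 on one side, C9 on the other. C5 is joined to C1, C9 is joined to C7, and the double bond between C1 and C7 closes the ring.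

Now look at what sits on these atoms. C7 carries a methyl group. C1 carries a pyridine ring, attached through the ring carbon opposite its nitrogen. C5 and C9 each carry two hydrogens beside their two ring neighbours. C3 carries nothing apart from O4. So the ketone carbon has two methylene groups as neighbours, and the next atoms out are different: C1, beyond C5, bears the pyridine ring, and C7, beyond C9, bears the methyl group.

Next, the bonds. Two bonds break, C5-C3 and C9-C3, and these are the two ring bonds of the ketone carbon. With both of them gone, C3 and O4 stand apart as a separate molecule, carbon monoxide. C3-O4, drawn as a double bond in the ketone, is drawn as a triple bond in that molecule. No new bond forms between atoms that were unbonded in the reactant.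

What remains of the ring is an open chain of four carbons, running C9, C7, C1, C5. C5-C1 rises to a double bond. C7-C9 rises to a double bond. C1-C7, the double bond of the reactant, drops to a single bond. The product is therefore a diene with C5 and C9 as its methylene ends and C1 and C7 as its inner carbons. The pyridine ring stays on C1 and the methyl group stays on C7, and neither group's bond to the chain changes in this step.

A bond's progress is the share made of its change in Wiberg bond order from end to end of the path; the energies, electronic, in the gas phase, at B3LYP-D3(BJ)/def2-SVP, count from the minimum at the reactant end of the path. 55.9 kcal/mol up to the saddle point, +30.6 kcal/mol from end to end of the path. The saddle point has C5-C3 at 2.08 Å (bond order 0.43) and C9-C3 at 2.16 Å (bond order 0.38). 58%: so far, on the mean, the two breaking bonds have come at the saddle point; over 333 steps of the class, computed alike, the median is 58%, and the middle eight tenths run from 56% to 60%: this step lies inside that span. Cut in two at their median reaction energy, +28.4 kcal/mol, these steps stand so: the less uphill half has its saddle points at a median of 57%, the other half at 58%: within a point of each other: in this class the two halves do not part; this step is of the more uphill half. Beside two other classes computed alike, from the most downhill on, each with its median reaction energy and the median of how far the bonds have come at its saddle points: 123 steps of the kind a 1,3-dipolar cycloaddition of an azomethine ylide to an alkyne: -67.2 kcal/mol, 21%; 2,117 steps of the kind a Claisen-type [3,3]-sigmatropic rearrangement of an allyl vinyl or allyl aryl ether, sulfide or amine: -16.3 kcal/mol, 44%; this step's own class, 333 steps: +28.4 kcal/mol, 58%. Eight of ten or more of the steps of this step's class keep within 2 points of its median; allow for as much on a next step of the class. On the same geometries the more reliable ωB97M-V/def2-TZVP gives this step a reaction energy of +25.5 kcal/mol. At ωB97M-V/def2-TZVP the median reaction energy for this step's class would be about +24 kcal/mol in place of +28.4 kcal/mol.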